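`COC[C@H:1]([CH:9]=[CH2:3])[O:6][C:8]#[N:5]>>COC/[CH:1]=[CH:9]\[CH2:3][N:5]=[C:8]=[O:6]`

`c1ccc([C@H:1]([CH:9]=[CH2:3])[O:6][C:8]#[N:5])cc1>>c1ccc(/[CH:1]=[CH:9]\[CH2:3][N:5]=[C:8]=[O:6])cc1`

The two reactions shown share their class: either one, taken from left to right as drawn, is a [3,3]-sigmatropic rearrangement of an allylic cyanate or thiocyanate to an isocyanate or isothiocyanate.

The single change between the two structures is the group on C1: a methoxymethyl group in the methoxymethyl member, a phenyl group in the phenyl member. That group is attached through a methylene carbon in the methoxymethyl member and through a ring carbon in the phenyl member. Each left-hand side is an allylic cyanate: C1 carries one hydrogen, the varied group, O6 and C9; O6 is singly bonded to C8, which is triple-bonded to N5; and C9 is double-bonded to the terminal methylene carbon C3. Each right-hand side is an allylic isocyanate, with N5 attached to C3 and the atoms N5, C8 and O6 joined by two adjacent double bonds. In both reactions, N5-C3 forms and O6-C1 breaks. C1-C9 rises to a double bond, C9-C3 drops to a single bond, and C8-O6 rises to a double bond. N5-C8 is triple on the left-hand side and double on the right-hand side. The varied group stands directly on C1, an atom whose bonds change, on both sides: on the carbon of the O6-C1 bond on the left-hand side, and on a carbon of the C1-C9 double bond on the right-hand side.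

What is compared throughout is the electronic reaction energy at B3LYP-D3(BJ)/def2-SVP; the same structures, those optimised in the gas phase, are used in both media; either member's reaction energy is a difference between the reactant and the product, each at its lowest located minimum: right-hand side less left-hand side; lower means further towards the negative; at 1.0 kcal/mol or less apart, two reaction energies are too close to call. The reaction energies in the gas phase are -30.3 kcal/mol (the methoxymethyl member) and -33.1 kcal/mol (the phenyl member): the phenyl member is lower in reaction energy by 2.8 kcal/mol. In a conductor-like polarizable continuum model of acetonitrile the methoxymethyl member shows a reaction energy of -26.3 kcal/mol, the phenyl member one of -29.4 kcal/mol; the two differ by 3.1 kcal/mol, with the phenyl member the lower. Subtracting the methoxymethyl member's reaction energy from the phenyl member's gives the energy of a formal exchange: the phenyl member's reaction forwards, the methoxymethyl member's backwards. From the gas phase to the conductor-like model of acetonitrile, +4.0 kcal/mol is the shift of the methoxymethyl member's reaction energy and +3.7 kcal/mol that of the phenyl member's; that takes the difference from -2.8 kcal/mol to -3.1 kcal/mol: a change of 0.3 kcal/mol. In this class, where 205 pairs of 147 reactions are counted, this change of medium shifts a reaction energy by 2.8 kcal/mol and the difference within a pair by 0.5 kcal/mol, median sizes; in eight pairs out of ten the difference changes by at most 1.0 kcal/mol; 151 pairs can be ranked in the gas phase, and in the conductor-like model of acetonitrile the ranking is unchanged in 136, reversed in none and lost, as too close, in 15; this pair is part of that count. If the pair is a new one of this class, the difference in the gas phase serves as the estimate in the conductor-like model of acetonitrile, to within 1.0 kcal/mol eight times out of ten; the ranking is kept in 136 of 151 ranked pairs; for a single reaction energy the median shift is 2.8 kcal/mol, two times the difference's 0.5 kcal/mol or more; agreement between the two settings is counted; the accuracy of the continuum model is a separate matter. This pair: a change of 0.3 kcal/mol in the difference, within the 1.0 kcal/mol that covers eight pairs in ten; and the phenyl member keeps the lower reaction energy from the gas phase to the conductor-like model of acetonitrile.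

How often such an estimate holds was counted on some computed cases of the class; for further cases it may hold less often.

The gas-phase reaction energies are better taken from ωB97M-V/def2-TZVP, which on the same geometries gives -25.0 kcal/mol for the methoxymethyl member and -26.9 kcal/mol for the phenyl member.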